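A: Look at the two reactants as drawn, `C[C:3](=O)/[C:2](C)=[CH:6]\[C:9](N)=O` and `C[C:3](=O)/[C:2](C)=[C:6](/C)[C:9](N)=O`. C2 and C6 share the double bond. C2 carries a methyl group and the acetyl carbon C3, and C6 carries the amide carbon C9.

B: And the one change?

A: The group on C6 is a hydrogen in one reactant and a methyl group in the other. C6 is itself a reacting atom.

B: Which bonds change between reactant and products?

A: C9-C3 forms. C9-C6 breaks, and C3-C2 breaks. The products are `C[C:3](=O)[C:9](N)=O` with `[CH:6]#[C:2]C`, or with `C[C:6]#[C:2]C`. The reacting atoms C2, C3, C9 and C6 make a ring of four atoms at the transition state.

B: What would one say from the structures alone?

A: The forecaster reasoned that four substituents on one double bond would press on each other and lift the methyl reactant in energy. It expected that load to ease at the transition state as C2 and C6 turn toward linearity. The forecaster also thought that a methyl group would stabilise the emerging alkyne carbon by donating electron density. It expected the methyl member to have the lower barrier, by a moderate margin.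

B: Conventions before any energy, please.

A: Throughout, energies are given in electronic energy at B3LYP-D3/TZVP in the gas phase, unless something else is named, and a barrier is counted from the reactant as the data set optimised it on its own. The energies are the RGD1 data set's own, at B3LYP-D3/TZVP; the set assigned each saddle point to its reaction with a trained classifier and reports no path followed from any of them at a DFT level; bond orders and charges are ours, at B3LYP-D3(BJ)/def2-SVP on the data set's geometries.

B: Which of the two barriers, then?

A: The blind forecast that the methyl member would have the lower barrier holds: the barrier in electronic energy at B3LYP-D3/TZVP in the gas phase (above the reactant as the data set optimised it on its own) for the hydrogen member, 95.5 kcal/mol, is higher than that for the methyl member, 86.2 kcal/mol.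

B: And the size of the difference?

A: In the calculation, the barrier in electronic energy at B3LYP-D3/TZVP in the gas phase (above the reactant as the data set optimised it on its own) of the methyl member lies 9.3 kcal/mol below that of the hydrogen member. On that gap: the blind forecast of 3.0 kcal/mol for the gap by which the methyl member would lie below the other, both barriers taken in electronic energy at B3LYP-D3/TZVP in the gas phase (above the reactant as the data set optimised it on its own), came out 6.3 kcal/mol too small.

B: Now the two transition states. What does bond order mean here?

A: A note on that: the bond orders are of Wiberg's kind, in the IAO basis, at B3LYP-D3(BJ)/def2-SVP on the data set's geometries. The changed group stands on C6, and C9-C6 is the bond it touches.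

B: How does C9-C6 stand against C3-C2?

A: For hydrogen, at the transition state of the hydrogen member, C9-C6 is further along than C3-C2. For methyl, at the transition state of the methyl member, C3-C2 is less advanced than C9-C6.

B: And the forming bond?

A: C9-C3 is further along than C3-C2 at the transition state of the hydrogen member, and at the transition state of the methyl member, C9-C3 is further along than C3-C2.

B: What do the two share?

A: Side by side, the two members are about the same in the mean share of their change in bond order that the three forming and breaking bonds have made, the share of its change in bond order that C9-C3 has made, the share of its change in bond order that C9-C6 has made and the synchronicity, all at the transition state. Overall, the transition state is central in both members.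

B: Where do they differ?

A: In the bond on the far side of the alkene from the changed group: the share of its change in bond order that C3-C2 has made at the transition state of the hydrogen member, 30%, is larger than that at the transition state of the methyl member, 24%.

B: And the product side?

A: The reaction energy in electronic energy at B3LYP-D3/TZVP in the gas phase (between the molecules of the two sides, each as the data set optimised it on its own) for the hydrogen member, 36.2 kcal/mol, is higher than that for the methyl member, 31.7 kcal/mol.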